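`C[Si](C)(C)[C@H:9]1[C:4](=O)[CH:1]=[C:8]1c1ncco1>>C[Si](C)(C)/[CH:9]=[C:8](\c1ncco1)[CH:1]=[C:4]=O`

`C[Si](C)(C)[C@@H:9]1[C:4](=O)[CH:1]=[C:8]1c1ccoc1>>C[Si](C)(C)/[CH:9]=[C:8](\c1ccoc1)[CH:1]=[C:4]=O`

As drawn, from left to right, either reaction is an electrocyclic ring opening of a cyclobutenone to a vinylketene.

Both reactions start from a cyclobutenone with the same four ring atoms, which run C9, C4, C1, C8 around the ring. C4 is the ketone carbon, C1 carries a hydrogen, and C1-C8 is the ring double bond. C9 carries a hydrogen and a trimethylsilyl group in both molecules. No new bond forms between atoms that were apart. The one bond that breaks in both reactions is C4-C9, which opens the ring. C1-C8 drops to a single bond, C4-C1 rises to a double bond, and C8-C9 rises to a double bond. The one group that is changed stands on C8, a reacting atom that belongs to C1-C8 and C8-C9. In the oxazol-2-yl member it is a five-membered ring with one nitrogen and one oxygen, attached through the carbon between those two atoms. In the 3-furyl member it is a five-membered ring with one oxygen, attached through a carbon that is not adjacent to that oxygen. Each product is an open-chain vinylketene: C4 bears the oxygen at the ketene end, and C9 bears the trimethylsilyl group at the other end of the chain.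

Two barriers that lie 1.0 kcal/mol or less apart count as too close to call; a barrier means, for both members, the height above the reactant at its lowest located minimum; the barriers are told in electronic energy, all of them at B3LYP-D3(BJ)/def2-SVP; one set of geometries, from the gas phase, serves both media. The barriers in the gas phase are 24.9 kcal/mol for the oxazol-2-yl member and 25.6 kcal/mol for the 3-furyl member; at 0.7 kcal/mol apart the two are too close to call. In a conductor-like polarizable continuum model of acetonitrile one finds a barrier of 26.3 kcal/mol for the oxazol-2-yl member and of 27.5 kcal/mol for the 3-furyl member: the oxazol-2-yl member has the lower one, by 1.2 kcal/mol. Going from the gas phase to the conductor-like model of acetonitrile, the barrier of the oxazol-2-yl member moves by +1.4 kcal/mol, that of the 3-furyl member by +1.9 kcal/mol; the gap between the two, counted as the 3-furyl member's barrier less the oxazol-2-yl member's, changes from +0.7 kcal/mol to +1.2 kcal/mol, by 0.5 kcal/mol. Among 350 counted pairs that 307 reactions of the class form, the median size of a barrier's move is 1.4 kcal/mol, that of a gap's move 0.4 kcal/mol; 0.7 kcal/mol or less holds for eight of ten gaps; where the gap is called in the gas phase, in 237 pairs, the order holds in the conductor-like model of acetonitrile in 213, turns in none and is too close to call in 24; the count holds this pair too. Where a further pair of the class comes in, the gap in the conductor-like model of acetonitrile is usually found within 0.7 kcal/mol of the gap in the gas phase; a barrier by itself moves by 1.4 kcal/mol in the median, at least twice as far as a gap (0.4 kcal/mol); what is counted is how the change of medium carries through a pair, not the error of the continuum model. The gap of this pair moves by 0.5 kcal/mol, which lies within the 0.7 kcal/mol of eight in ten; too close to call in the gas phase, the pair's order is called in the conductor-like model of acetonitrile: the oxazol-2-yl member has the lower barrier.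

How often such an estimate holds was counted on some computed cases of the class; for further cases it may hold less often.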